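`F[C:2]([CH:3]=[CH2:1])=[CH2:7].C[C:6]#[C:5]C#N>>C[C:6]1=[C:5](C#N)[CH2:7][C:2](F)=[CH:3][CH2:1]1`

`C[Si](C)(C)[C:2]([CH:3]=[CH2:1])=[CH2:7].C[C:6]#[C:5]C#N>>C[Si](C)(C)[C:2]1=[CH:3][CH2:1][C:6](C)=[C:5](C#N)[CH2:7]1`

Each of the two reactions drawn here, read from left to right, is a Diels-Alder reaction with an alkyne as the dienophile.

The single change between the two structures stands on C2: the fluoro member carries a fluoro group there, and the trimethylsilyl member carries a trimethylsilyl group, a silicon atom bound to C2 and to three methyl groups. Everything else in the two drawings is identical. In each member the diene is a chain of four carbons, C7, C2, C3 and C1 in a row, with double bonds at C2-C7 and C1-C3; C1 and C7 are its two methylene ends. The partner in both is one alkyne: C6 and C5 are joined by a triple bond, with a methyl group on C6 and a cyano group on C5. Two bonds form: C1-C6 and C7-C5. No bond is drawn as breaking. C1-C3 drops to a single bond, C2-C7 drops to a single bond, C3-C2 rises to a double bond, and C6-C5 goes from a triple to a double bond. C2 is itself in neither new bond, and it stands next to C7, which is in one. Each product is a ring of six carbons with double bonds at C3-C2 and C6-C5. The changed group stays on C2, the cyano group on C5 and the methyl group on C6.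

The energies in both media rest on the geometries optimised in the gas phase; a barrier means, for both members, the height above the separated molecules; all barriers here are electronic energies from one level, B3LYP-D3(BJ)/def2-SVP; two barriers that lie 1.0 kcal/mol or less apart count as too close to call.

The fluoro member's barrier stands at 19.4 kcal/mol and the trimethylsilyl member's at 15.2 kcal/mol in the gas phase; between the two lies a gap of 4.2 kcal/mol, the trimethylsilyl member being the lower.

The barriers in a conductor-like polarizable continuum model of acetonitrile are 18.9 kcal/mol for the fluoro member and 15.3 kcal/mol for the trimethylsilyl member; the gap is 3.6 kcal/mol, and the lower barrier is the trimethylsilyl member's.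

Going from the gas phase to the conductor-like model of acetonitrile, the barrier of the fluoro member moves by -0.5 kcal/mol, that of the trimethylsilyl member by +0.1 kcal/mol; with its sign, as the trimethylsilyl member's barrier less the fluoro member's, the gap reads -4.2 kcal/mol and then -3.6 kcal/mol: a move of 0.6 kcal/mol.

Among 195 counted pairs that 214 reactions of the class form, a single barrier moves by a median of 0.7 kcal/mol, the gap of a pair by a median of 0.5 kcal/mol, signs left aside; eight of ten gaps stay within 0.9 kcal/mol; where the gap is called in the gas phase, in 122 pairs, the order holds in the conductor-like model of acetonitrile in 108, turns in none and is too close to call in 14; this pair is one of those counted.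

Turning to a further pair of the class, the gap in the conductor-like model of acetonitrile is estimated as the gap in the gas phase, plus or minus 0.9 kcal/mol in eight cases of ten; a single barrier moves further, though by less than twice as much: 0.7 kcal/mol in the median against 0.5 kcal/mol; how true the continuum model is lies outside these numbers.

Worked on this pair: a move of 0.6 kcal/mol, within the allowance of 0.9 kcal/mol; and the order stands: the lower barrier is the trimethylsilyl member's in the gas phase and in the conductor-like model of acetonitrile.

How often such an estimate holds was counted on some computed cases of the class; for further cases it may hold less often.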